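Which bonds have to change? The step as drawn is `COC(=O)[c:7]1c(=O)o[cH:9][cH:4][cH:5]1.FC(F)(F)[CH:8]=[CH2:1]>>COC(=O)[C@:7]12C(=O)O[C@H:9]([CH:4]=[CH:5]1)[C@@H:8](C(F)(F)F)[CH2:1]2`, and the labels say that C7-C1 forms and C9-C8 forms. In the same step C1-C8 drops to a single bond, C7-C5 and C4-C9 drop to single bonds, and C5-C4 gains double-bond character. The step drawn here, read from left to right, is a Diels-Alder reaction of a 2-pyrone with an alkene.

Next, what does each atom carry? In the pyrone `COC(=O)[c:7]1[cH:5][cH:4][cH:9]oc1=O`, C7 bears the ester group and stands next to the ring carbonyl, while C9 is bonded to the ring oxygen. In the alkene `[CH2:1]=[CH:8]C(F)(F)F`, C8 bears the trifluoromethyl group and C1 is the methylene end. The product joins C7 to C1 and C9 to C8, so the ring carbonyl and the ring oxygen end up in a bridge between C7 and C9.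

Three things remain open. How high is the climb to the saddle point? Does that figure belong to the saddle point alone, or also to the method that evaluates it? And where does the path end?

Any figure needs its terms stated. Here the level is ωB97M-V/def2-TZVP//B3LYP-D3(BJ)/def2-SVP in the gas phase and the energies are given in electronic energy, unless something else is named; a barrier is counted from the separated molecules. For the climb to this saddle point, the calculation finds a barrier in electronic energy above the separated molecules at ωB97M-V/def2-TZVP//B3LYP-D3(BJ)/def2-SVP in the gas phase that comes to 19.8 kcal/mol.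

A sceptic asks next what that figure is a figure of. The structures can stay exactly as they are while the energy evaluation alone is swapped. With the saddle point and the minima on both sides kept as optimised at B3LYP-D3(BJ)/def2-SVP, the barrier in electronic energy above the separated molecules in the gas phase comes to 14.7 kcal/mol at B3LYP-D3(BJ)/def2-SVP, 25.5 kcal/mol at B3LYP/6-31G(d), 20.5 kcal/mol at B3LYP-D3(BJ)/def2-TZVP, 12.1 kcal/mol at PBE0-D3(BJ)/def2-SVP and 19.8 kcal/mol at ωB97M-V/def2-TZVP.

What has to be known now is the size of each change against the level that supplied the geometries. Going from B3LYP-D3(BJ)/def2-SVP to B3LYP/6-31G(d)//B3LYP-D3(BJ)/def2-SVP, in electronic energy in the gas phase, raises the barrier, counted from the separated molecules, by 10.8 kcal/mol. Next, going from B3LYP-D3(BJ)/def2-SVP to B3LYP-D3(BJ)/def2-TZVP//B3LYP-D3(BJ)/def2-SVP, in electronic energy in the gas phase, raises the barrier, counted from the separated molecules, by 5.8 kcal/mol. And for the third comparison, going from B3LYP-D3(BJ)/def2-SVP to PBE0-D3(BJ)/def2-SVP//B3LYP-D3(BJ)/def2-SVP, in electronic energy in the gas phase, lowers the barrier, counted from the separated molecules, by 2.6 kcal/mol.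

Where does the step lead? The step shows a -18.7 kcal/mol reaction energy in electronic energy between the minima at the two ends of the path at B3LYP-D3(BJ)/def2-SVP in the gas phase. It shows a -25.8 kcal/mol reaction energy in electronic energy between the minima at the two ends of the path at ωB97M-V/def2-TZVP//B3LYP-D3(BJ)/def2-SVP in the gas phase.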